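Take a look at the board and start with what sits on the reacting atoms. In `[CH:5]#[N+:7][NH-:2]` the end atoms C5 and N2 each carry one hydrogen and nothing else. C5 is tied to N7 by a triple bond, N7 bears the positive formal charge and N2 the negative one. In `CC(C)C[C:9]#[CH:8]` the triple bond joins C8, which holds a hydrogen, to C9, which holds the isobutyl group. What has to happen? Each end of the first molecule must find a carbon of the second, and two new bonds have to form.

How many ways can you do that? Two, and you can draw both right now. The path named substituted carbon at nitrogen runs `[CH:5]#[N+:7][NH-:2].CC(C)C[C:9]#[CH:8]>>CC(C)C[c:9]1[nH:2][n:7][cH:5][cH:8]1`. Here C5-C8 forms and N2-C9 forms, and the carbon with the isobutyl group ends up bonded to N2. The path named substituted carbon at carbon runs `[CH:5]#[N+:7][NH-:2].CC(C)C[C:9]#[CH:8]>>CC(C)C[c:9]1[cH:5][n:7][nH:2][cH:8]1`. Here C5-C9 forms and N2-C8 forms, and the carbon with the isobutyl group ends up bonded to C5. Each product is a ring of five atoms with N2 and N7 side by side. Keep these two drawings in front of you, because the whole case is about that one swap of partners.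

What would you forecast from the drawings alone? The forecaster reasoned that the direction would be set by the asymmetry of the first molecule and by the alkyl group. It reasoned that the carbon end would carry the larger share of the occupied frontier orbital. The forecaster thought that the alkyl group would leave the unsubstituted alkyne carbon with the larger coefficient in the vacant orbital. The forecaster argued that the best orbital match would put C5 onto C8 and N2 onto C9. It reasoned too that the isobutyl group would then stay clear of the hydrogen on C5. The forecaster expected that the substituted carbon at nitrogen path would have the lower barrier.

Now for energies: what follows is electronic energy at ωB97M-V/def2-TZVP on geometries from B3LYP-D3(BJ)/def2-SVP in the gas phase, with each barrier counted from the separated molecules, wherever nothing else is named. On the barriers of the two paths, the blind forecast that the substituted carbon at nitrogen path would have the lower barrier does not hold: the barrier in electronic energy above the separated molecules at ωB97M-V/def2-TZVP//B3LYP-D3(BJ)/def2-SVP in the gas phase on the substituted carbon at carbon path, 10.6 kcal/mol, and that on the substituted carbon at nitrogen path, 9.7 kcal/mol, are about the same.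

What do the structures look like at those two barriers? Go to the saddle point of each path, where the reacting atoms form a ring of five atoms, and look at the new carbon-carbon and carbon-nitrogen contacts. The optimised structure on one side has 2.29 Å for C5-C8 and 2.48 Å for N2-C9 at the transition state of the substituted carbon at nitrogen path. The other path has 2.30 Å for C5-C9 and 2.42 Å for N2-C8 at the transition state of the substituted carbon at carbon path. Write the two pairs next to each other before you go on.

Back to the energy gap, then, with both paths in view. The barrier in electronic energy above the separated molecules at ωB97M-V/def2-TZVP//B3LYP-D3(BJ)/def2-SVP in the gas phase of the substituted carbon at nitrogen path and that of the substituted carbon at carbon path lie 0.9 kcal/mol apart, which counts as about the same. The substituted carbon at nitrogen path and the substituted carbon at carbon path lie too close to name a winner.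

What can you say about the two saddle points side by side? The bond orders are of Wiberg's kind, in the IAO basis, at B3LYP-D3(BJ)/def2-SVP. Begin with the progress of the new bonds: the mean share of their change in bond order that the two forming bonds have made at the transition state of the substituted carbon at carbon path, 17%, and that at the transition state of the substituted carbon at nitrogen path, 16%, are about the same. The transition state is early in both paths. How evenly do the two new bonds move on each path? The synchronicity at the transition state of the substituted carbon at carbon path, 0.94, is larger than that at the transition state of the substituted carbon at nitrogen path, 0.86. Now a question for a single path: C5-C9 and N2-C8 are about equally far along at the transition state of the substituted carbon at carbon path.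

Turn next to the two products, `CC(C)Cc1ccn[nH]1` and `CC(C)Cc1cn[nH]c1`. The reaction energy in electronic energy between the separate, relaxed molecules of the two sides at ωB97M-V/def2-TZVP//B3LYP-D3(BJ)/def2-SVP in the gas phase on the substituted carbon at carbon path, -109.0 kcal/mol, is higher than that on the substituted carbon at nitrogen path, -111.0 kcal/mol. One final look at the barriers, this time at the level used for the geometries: the barrier in electronic energy above the separated molecules at B3LYP-D3(BJ)/def2-SVP in the gas phase on the substituted carbon at nitrogen path, 6.7 kcal/mol, is lower than that on the substituted carbon at carbon path, 7.8 kcal/mol.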